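`CC/[CH:1]=[N+:7](\C)[CH2-:4].C[CH:3]=[CH2:2]`

Drawn out, the two reactions differ at C1 alone: `CC/[CH:1]=[N+:7](\C)[CH2-:4].C[CH:3]=[CH2:2]>>CC[C@H:1]1[N:7](C)[CH2:4][CH2:2][C@H:3]1C` carries an ethyl group there, and `CC(=O)/[CH:1]=[N+:7](\C)[CH2-:4].C[CH:3]=[CH2:2]>>CC(=O)[C@H:1]1[N:7](C)[CH2:4][CH2:2][C@H:3]1C` an acetyl group. In the ethyl member, C1 bears a saturated two-carbon chain; in the acetyl member, it bears a carbon doubly bonded to oxygen and carrying a methyl group. The rest is common to both. As drawn, N7 bears a positive charge and a methyl group, C4 is a methylene end with a negative charge, and C1-N7 is a double bond. The partner is propene, `[CH2:2]=[CH:3]C`, with its methyl group on C3. C1-C3 and C4-C2 form in the same step, so a five-membered ring closes through N7. The varied group therefore sits directly on a reacting atom, at one end of the dipole.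

From the structures one would expect the ethyl group to act as a plain alkyl donor with no conjugation. The forecaster reasoned that such a dipole would stay high in its filled frontier orbital and would rely on that orbital when it met propene. The acetyl group was thought to conjugate with C1 and to spread negative character into the carbonyl. That should stabilise the separated dipole and pull down both of its frontier orbitals. The forecaster argued that propene would be a weak donor, so a lowered empty orbital would bring small gain. The forecaster reasoned that the dipole would also give up its added stabilisation on the way to the transition state. The forecaster concluded that the acetyl member should have the higher barrier, and it also guessed how wide the gap would be.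

Energies are given in electronic energy at ωB97M-V/def2-TZVP//B3LYP-D3(BJ)/def2-SVP in the gas phase and a barrier is counted from the separated molecules, unless something else is named. For the two barriers, the blind forecast that the ethyl member would have the lower barrier holds: the barrier in electronic energy above the separated molecules at ωB97M-V/def2-TZVP//B3LYP-D3(BJ)/def2-SVP in the gas phase for the acetyl member, 5.5 kcal/mol, is higher than that for the ethyl member, -1.7 kcal/mol. The blind forecast of 3.0 kcal/mol for the gap by which the ethyl member would lie below the other, both barriers taken in electronic energy above the separated molecules at ωB97M-V/def2-TZVP//B3LYP-D3(BJ)/def2-SVP in the gas phase, came out 4.2 kcal/mol too small. From one member to the other, the barrier in electronic energy above the separated molecules at ωB97M-V/def2-TZVP//B3LYP-D3(BJ)/def2-SVP in the gas phase of the ethyl member lies 7.2 kcal/mol below that of the acetyl member. Beside these stands a second pair of energies: the barrier in electronic energy above the separated molecules at B3LYP-D3(BJ)/def2-SVP in the gas phase for the acetyl member, 1.2 kcal/mol, is higher than that for the ethyl member, -4.3 kcal/mol.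

The calculation has an endo transition state for the ethyl member and an endo, s-cis one for the acetyl member. The bond orders are of Wiberg's kind, in the IAO basis, at B3LYP-D3(BJ)/def2-SVP. The varied group stands on C1, and the bond to ask about next is C1-C3. There, the share of its change in bond order that C1-C3 has made at the transition state of the acetyl member, 24%, is larger than that at the transition state of the ethyl member, 18%. At the other end of the dipole, the share of its change in bond order that C4-C2 has made at the transition state of the ethyl member, 19%, is smaller than that at the transition state of the acetyl member, 38%. Within the ethyl member, C4-C2 and C1-C3 are about equally far along at the transition state of the ethyl member.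

How evenly the two forming bonds move is a further question. The synchronicity at the transition state of the acetyl member, 0.78, is smaller than that at the transition state of the ethyl member, 0.96. As for the place on the path, the transition state is early in both members. The two paths end in the ring products `CC[C@@H]1[C@H](C)CCN1C` and `CC(=O)[C@@H]1[C@H](C)CCN1C`. For the whole step, the reaction energy in electronic energy between the separate, relaxed molecules of the two sides at ωB97M-V/def2-TZVP//B3LYP-D3(BJ)/def2-SVP in the gas phase for the ethyl member, -77.0 kcal/mol, is lower than that for the acetyl member, -60.0 kcal/mol. The mean share of their change in bond order that the two forming bonds have made at the transition state of the acetyl member, 31%, is larger than that at the transition state of the ethyl member, 19%. Does the share of change made by the forming bonds go along with the barrier here? In this pair the lower barrier in electronic energy above the separated molecules at ωB97M-V/def2-TZVP//B3LYP-D3(BJ)/def2-SVP in the gas phase goes with the smaller mean share of their change in bond order that the two forming bonds have made at the transition state.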